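`CC(=O)[N-:2][N+:1](C)=[CH2:4].N#CC[C:7]#[CH:3]>>CC(=O)[N:2]1[N:1](C)[CH2:4][C:7](CC#N)=[CH:3]1`

`CC(=O)[N-:2][N+:1](C)=[CH2:4].Fc1ccccc1[C:7]#[CH:3]>>CC(=O)[N:2]1[N:1](C)[CH2:4][C:7](c2ccccc2F)=[CH:3]1`

One class holds both reactions shown: taken from left to right as drawn, either one is a 1,3-dipolar cycloaddition of an azomethine imine to an alkyne.

One change separates the two drawings: the group on C7 is cyanomethyl in the cyanomethyl member and 2-fluorophenyl in the 2-fluorophenyl member. Left-hand side, both members: an azomethine imine and a terminal alkyne. In the azomethine imine, N2 carries the acetyl group and a formal negative charge, N1 carries a methyl group and a formal positive charge, and N1 is double-bonded to the methylene carbon C4. In the alkyne, C7 is triple-bonded to C3, and C3 bears the terminal hydrogen. Right-hand side, both members: one neutral molecule with a five-membered ring of N2, N1, C4, C7 and C3. Two new bonds appear there: C4-C7 forms and N2-C3 forms. C4-N1 drops to a single bond, C7-C3 drops to a double bond, and the formal charges on N1 and N2 are gone. The varied group stands directly on C7, an atom whose bonds change: on an alkyne carbon at the left, on a ring carbon at the right. In the cyanomethyl member, C7 is attached to a methylene carbon that carries the cyano group. In the 2-fluorophenyl member, C7 is attached to a benzene ring carbon, and the fluorine sits on the ring carbon next to that one.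

Which member has the lower, that is the more negative, reaction energy is said only for differences above 1.0 kcal/mol; a reaction energy is, for both members, the difference between the separate, relaxed molecules of the two sides, left-hand side subtracted from right-hand side; what is compared throughout is the electronic reaction energy in the gas phase; the same structures, those optimised at B3LYP-D3(BJ)/def2-SVP, are used at both levels.

At B3LYP-D3(BJ)/def2-SVP the cyanomethyl member shows a reaction energy of -67.9 kcal/mol, the 2-fluorophenyl member one of -67.6 kcal/mol; neither is named as the lower, since 0.3 kcal/mol is too close to call.

At B3LYP-D3(BJ)/def2-TZVP, -59.9 kcal/mol is computed as the reaction energy of the cyanomethyl member, -58.8 kcal/mol as that of the 2-fluorophenyl member: a difference of 1.1 kcal/mol, and the cyanomethyl member lies lower.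

The difference, the 2-fluorophenyl member's reaction energy less the cyanomethyl member's, is itself a reaction energy: that of a formal exchange, the 2-fluorophenyl member's reaction run forwards and the cyanomethyl member's run backwards.

The step from B3LYP-D3(BJ)/def2-SVP to B3LYP-D3(BJ)/def2-TZVP changes the reaction energy of the cyanomethyl member by +8.0 kcal/mol and that of the 2-fluorophenyl member by +8.8 kcal/mol; that takes the difference from +0.3 kcal/mol to +1.1 kcal/mol: a change of 0.8 kcal/mol.

In this class, where 263 pairs of 257 reactions are counted, a pair's difference changes by a median of 0.4 kcal/mol, against 9.1 kcal/mol for a reaction energy alone, both as sizes; in eight pairs out of ten the change is 0.8 kcal/mol or less; for the 197 pairs that can be ranked at B3LYP-D3(BJ)/def2-SVP, the ranking at B3LYP-D3(BJ)/def2-TZVP is the same in 189, reversed in none and too close to call in 8; this pair was itself counted for the class.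

If a further pair from the class is to be judged, take the difference as it stands at B3LYP-D3(BJ)/def2-SVP and use that value at B3LYP-D3(BJ)/def2-TZVP: eight pairs out of ten stay within 0.8 kcal/mol; of the 197 ranked pairs the ranking survives in 189; for a single reaction energy the median shift is 9.1 kcal/mol: at least twice a difference's 0.4 kcal/mol; agreement between the two settings is counted; the accuracy of either level is a separate matter.

For this pair the rule is off by 0.8 kcal/mol, a miss within the 0.8 kcal/mol that covers eight pairs in ten; no ranking can be given at B3LYP-D3(BJ)/def2-SVP; at B3LYP-D3(BJ)/def2-TZVP the cyanomethyl member is the lower.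

How often such an estimate holds was counted on some computed cases of the class; for further cases it may hold less often.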